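Notes to self on the cycloaddition of `COC(=O)[C:7]1=[CH:6][CH:4]=[CH:1]C1` with `C[CH:8]=[O:9]`, giving `COC(=O)[C@:7]12C[C@H:1]([CH:4]=[CH:6]1)[O:9][C@@H:8]2C`.

Reading the drawings: C7 carries the methyl ester group and is one end of the diene C7, C6, C4, C1. That diene is held inside a five-membered carbon ring, whose remaining member is a methylene joining C1 and C7. The other partner is an aldehyde. Its carbon C8 bears a methyl group and a hydrogen, and O9 is the carbonyl oxygen.

What has to happen: C7-C8 forms and C1-O9 forms. C7-C6 drops to a single bond, C4-C1 drops to a single bond, and C8-O9 drops to a single bond. C6-C4 rises to a double bond. In the product C7 has four carbon neighbours: the ester carbon, the methylene, C6 and C8. At the saddle point the reacting atoms form a ring of six atoms; the approach is endo, with the diene s-cis.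

The saddle point and the minima on both sides were optimised at B3LYP-D3(BJ)/def2-SVP in the gas phase. Every other level named below is a single point on those structures. Convention for what comes next: the level is B3LYP-D3(BJ)/def2-SVP in the gas phase and the energies are given in electronic energy, unless something else is named; a barrier is counted from the separated molecules.

Open questions. How does the barrier differ when the dispersion term is left out? What does going to the other level do to it? Where does the reaction energy land at each level?

Shifts come ahead of the barriers. For the dispersion term, at B3LYP-D3(BJ)/def2-SVP, in electronic energy, the D3(BJ) dispersion term lowers the barrier, counted from the separated molecules, by 8.0 kcal/mol. For the other level, set against B3LYP-D3(BJ)/def2-SVP, ωB97X-D/def2-TZVP//B3LYP-D3(BJ)/def2-SVP raises the barrier, counted from the separated molecules, by 6.1 kcal/mol, both in electronic energy in the gas phase.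

Now the barriers themselves: keeping the structures of the saddle point and of the minima on both sides as B3LYP-D3(BJ)/def2-SVP gave them, the barrier in electronic energy above the separated molecules in the gas phase is 17.5 kcal/mol at B3LYP-D3(BJ)/def2-SVP, 25.5 kcal/mol at B3LYP/def2-SVP and 23.6 kcal/mol at ωB97X-D/def2-TZVP.

Reaction energies, kept apart from the barriers. At the geometry's own level the calculation gives a reaction energy of -4.7 kcal/mol in electronic energy between the separate, relaxed molecules of the two sides at B3LYP-D3(BJ)/def2-SVP in the gas phase. With the dispersion term left out I have a reaction energy of 3.1 kcal/mol in electronic energy between the separate, relaxed molecules of the two sides at B3LYP/def2-SVP//B3LYP-D3(BJ)/def2-SVP in the gas phase. The remaining entry is a reaction energy of -4.5 kcal/mol in electronic energy between the separate, relaxed molecules of the two sides at ωB97X-D/def2-TZVP//B3LYP-D3(BJ)/def2-SVP in the gas phase.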